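Seeing a carbonyl group and an alkene asked to close a four-membered ring in one thermal step, the forecaster thought at once that the climb would be costly. The forecaster reasoned that two plain pi systems should resist closing in this way. It reasoned further that the substituents could ease the climb by polarising the two molecules against each other.

The structures themselves are quickly read. The reaction is `N[C:2](O)=[O:6].N/[CH:5]=[CH:7]\N>>N[C:2]1(O)[O:6][CH:5](N)[CH:7]1N`, and partner A is `N/[CH:5]=[CH:7]\N`, which bears C5 and C7, and partner B is `N[C:2](=[O:6])O`, which bears C2 and O6. Each alkene carbon, C5 and C7, carries one amino group and one hydrogen. The carbonyl carbon C2 carries an amino group and a hydroxy group besides its double bond to O6. In the product, `N[CH:5]1[O:6][C:2](N)(O)[CH:7]1N`, the atoms C2, O6, C5 and C7 make up a ring of four. C2-C7 forms and O6-C5 forms. C7-C5 drops to a single bond, and C2-O6 drops to a single bond.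

The forecaster reasoned, mistakenly, that the amino group on C7 should make that carbon the attacking end; an amino group activates the far carbon of an alkene, so it is the group on C5 that makes C7 nucleophilic. It thought that C5 could carry the positive charge left by the attack, and that its own amino group would steady that charge. The forecaster pictured C2 as the receiving end, but it expected the amino and hydroxy groups there to blunt its appetite for electrons. The forecaster concluded that the carbon-carbon contact should be the closer of the two at the top of the climb, and that the oxygen would still be swinging in toward C5. The forecaster judged that the product should lie close to the reactants in energy, so that the transition state would sit in the middle of the path. For the height, the forecaster argued that a closure of this disfavoured kind should still cost a good deal even with the help of polarisation.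

Now to what the optimised saddle point looks like, where the reacting atoms form a ring of four atoms. Between the two carbons the calculation finds a C2-C7 distance of 1.68 Å at the transition state, against a C2-C7 distance of 1.56 Å at the product end of the path. On that contact: the blind forecast of 2.05 Å for C2-C7 at the transition state came out 0.37 Å too long. At the other corner of the ring the computed structure has an O6-C5 distance of 2.40 Å, and the ring when closed has an O6-C5 distance of 1.44 Å at the product end of the path. The blind forecast of 2.35 Å for O6-C5 at the transition state came out 0.05 Å too short, which counts as a hit.

Distances are one way to see how the bonds stand; bond orders are the other. A word on definitions: bond orders are Wiberg bond orders in the IAO basis and charges are IAO charges, at B3LYP-D3(BJ)/def2-SVP. By this count C2-C7 has covered 78% of the way to its product bond order at the transition state, while O6-C5 has covered 11% of the way to its product bond order. The two old double bonds appear as C7-C5 with a bond order of 1.07 and C2-O6 with a bond order of 1.31. Electrons have also moved between the molecules, since partner A has given up 0.60 e of charge at the transition state. Averaging gives the place of the saddle point on the path: on average the two forming bonds stand at 44% of their change in bond order at the transition state. As to where that puts it, the blind forecast that the transition state would be central holds: the saddle point is central.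

What remains is the height of the climb. For what follows, energies are given in electronic energy at ωB97M-V/def2-TZVP//B3LYP-D3(BJ)/def2-SVP in the gas phase, unless something else is named, and a barrier is counted from the separated molecules. The functional used for the geometries gives a barrier of 36.7 kcal/mol in electronic energy above the separated molecules at B3LYP-D3(BJ)/def2-SVP in the gas phase. A second functional on the same geometries yields a barrier of 38.1 kcal/mol in electronic energy above the separated molecules at M06-2X/def2-TZVP//B3LYP-D3(BJ)/def2-SVP in the gas phase. The reference value of this account is a barrier of 36.1 kcal/mol in electronic energy above the separated molecules at ωB97M-V/def2-TZVP//B3LYP-D3(BJ)/def2-SVP in the gas phase. Against that value, the blind forecast of 33.0 kcal/mol for the barrier in electronic energy above the separated molecules at ωB97M-V/def2-TZVP//B3LYP-D3(BJ)/def2-SVP in the gas phase came out 3.1 kcal/mol too low.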